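`CC(C)C[C:6](=[CH2:8])[CH2:4][S@@+:2](C)[CH2-:3]`

C8-C3 forms and C4-S2 breaks in `CC(C)C[C:6](=[CH2:8])[CH2:4][S@@+:2](C)[CH2-:3]>>CC(C)C[C:6]([CH2:8][CH2:3][S:2]C)=[CH2:4]`. As drawn, from left to right, this step is a [2,3]-sigmatropic rearrangement of an allylic sulfonium or ammonium ylide.

Start at the sulfur of the reactant. S2 carries the positive formal charge and holds three carbons: a methyl group, C3 and C4. It is drawn with a defined configuration. C3 is a methylene carbon with the negative formal charge, so the two opposite charges sit on neighbouring atoms. C4 is a second methylene carbon, and it links S2 to C6. C6 is an alkene carbon. It bears an isobutyl group, C4 and a double bond to C8, and C8 is a methylene end with two hydrogens. The isobutyl group and the methyl group on sulfur stay as drawn on both sides of the arrow.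

The new carbon-carbon bond joins C3 to C8, the methylene end of the alkene. On the other side of the chain, the sulfur parts from C4. C8-C6 drops to a single bond, and C6-C4 rises to a double bond. At the saddle point the reacting atoms C8, C6, C4, S2 and C3 form a ring of five atoms.

The product is an uncharged sulfide with a new methylene end: C4 is now double-bonded to C6, and the new two-carbon link of C8 and C3 joins C6 to a sulfur that holds the methyl group and C3 and has no formal charge.

In this class one molecule passes through the saddle point; level, geometries and harmonic frequencies: B3LYP-D3(BJ)/def2-SVP, gas phase; both barriers count from the reactant at its lowest located minimum. Vibrations keep half a quantum each even at absolute zero: the zero-point energy; its change on the way to the saddle point goes into the barrier. This reaction's barrier: 2.0 kcal/mol in electronic energy, 1.1 kcal/mol with zero-point energy; the correction is -0.9 kcal/mol. In the 31 reactions counted for this class the median correction is -0.8 kcal/mol, four in five from -1.2 kcal/mol to -0.5 kcal/mol. Taking 0.8 kcal/mol off the electronic barrier of each of these reactions gave the one with zero-point energy to within 0.4 kcal/mol in at least four cases in five: the margin to keep. Here: 1.2 kcal/mol with the median correction, 1.1 kcal/mol by the calculation: 0.1 kcal/mol apart, inside the margin.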